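`Brc1ccc(-[c:4]2[n:5][n:3][cH:2][n:7][n:8]2)cc1.CO[C:11]#[CH:9]>>CO[C:11]1=[CH:9][C@H:2]2[N:3]=[N:5][C@:4]1(c1ccc(Br)cc1)[N:8]=[N:7]2`

`Brc1ccc(-[c:4]2[n:5][n:3][cH:2][n:7][n:8]2)cc1.C[C:11]#[CH:9]>>C[C:11]1=[CH:9][C@@H:2]2[N:3]=[N:5][C@@:4]1(c1ccc(Br)cc1)[N:8]=[N:7]2`

The pair shown is made of two reactions of a single class: each time, from left to right as drawn, a Diels-Alder reaction of an azine with an alkyne.

One group is swapped: the methoxy member has a methoxy group on C11, and the methyl member has a methyl group there. On the left-hand side, each member has two molecules. One is shared: a six-membered ring of C4, N5, N3, C2, N7 and N8, with a bromophenyl ring on C4 and a hydrogen on C2. The other is a terminal alkyne, with C11 triple-bonded to C9 and a hydrogen on C9. The right-hand side is one bicyclic molecule. C2 and C4 are its bridgeheads, joined by three two-atom bridges: N3 and N5, N7 and N8, C9 and C11.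

New on the right, for both members: the C4-C11 and C2-C9 bonds. Every bond of the left-hand side is still there, some with a changed order. C4-N8, C4-N5, N7-C2 and N3-C2 each drop to a single bond. N8-N7 and N5-N3 each rise to a double bond. C11-C9 is triple on the left and double on the right.

The swapped group sits directly on C11, an atom whose bonds change, on both sides. On the left, C11 is one end of the triple bond. On the right, it is one end of the double bond and is bonded to C4 as well. In the methoxy member, oxygen is the atom attached to C11, with the group's carbon on that oxygen. In the methyl member, the group's carbon is attached to C11.

Reactants and products keep the structures optimised at B3LYP-D3(BJ)/def2-SVP, where their harmonic frequencies are computed as well; only the kind of energy changes; level and medium stay B3LYP-D3(BJ)/def2-SVP and the gas phase; for both members the reaction energy is taken between the separate, relaxed molecules of the two sides, right-hand side less left-hand side; two reaction energies within 1.0 kcal/mol of each other are too close to call; otherwise the more negative one is named as the lower; in the zero-point-corrected energy each molecule's electronic energy is raised by the zero-point energy of its harmonic vibrations.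

In electronic energy, -43.3 kcal/mol is computed as the reaction energy of the methoxy member, -35.2 kcal/mol as that of the methyl member; the methoxy member's reaction energy is the lower of the two, by 8.1 kcal/mol.

The reaction energies in the zero-point-corrected energy are -40.1 kcal/mol (the methoxy member) and -31.9 kcal/mol (the methyl member); the two differ by 8.2 kcal/mol, with the methoxy member the lower.

Subtracting the methoxy member's reaction energy from the methyl member's gives the energy of a formal exchange: the methyl member's reaction forwards, the methoxy member's backwards.

From electronic energy to the zero-point-corrected energy, +3.2 kcal/mol is the shift of the methoxy member's reaction energy and +3.3 kcal/mol that of the methyl member's; the difference was +8.1 kcal/mol and becomes +8.2 kcal/mol: a change of 0.1 kcal/mol.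

From 84 reactions of this class 100 pairs were formed and counted: a reaction energy shifts by 3.5 kcal/mol in the median, a difference by 0.3 kcal/mol (sizes only); eight in ten differences change by 0.5 kcal/mol at most; a lower member can be named in electronic energy in 82 pairs: in the zero-point-corrected energy the same member is lower in 75, the other in none, and the call is too close in 7; the pairs counted for the class include this pair.

Given a further pair from this class, the difference in electronic energy serves as the estimate in the zero-point-corrected energy, to within 0.5 kcal/mol eight times out of ten; the ranking is kept in 75 of 82 ranked pairs; a difference changes by 0.3 kcal/mol in the median, a reaction energy on its own shifts by 3.5 kcal/mol: at least twice as much; the 0.5 kcal/mol reflects how the differences scatter, not how accurate the harmonic treatment is.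

This pair: a change of 0.1 kcal/mol in the difference, within the 0.5 kcal/mol that covers eight pairs in ten; the ranking is the same both times: the methoxy member lies lower in electronic energy and in the zero-point-corrected energy.

How often such an estimate holds was counted on some computed cases of the class; for further cases it may hold less often.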